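Groups first, at the metal. `[Rh+2:5]<-1<-2<-3<-4(<-[n:6]5c(c(C=C(C(=O)OC)C(=O)OC)cc(n5C)=O)-c5cccc[cH:4]5)(<-[c]5([c]1(C)[c]4(C)[c]2([c-]35C)C)C)[O:1]C(=[O:3])C(C)(C)C>>[Rh+2:5]<-1<-2<-3<-45(<-[c]6(C)[c]1([c-]2([c]4(C)[c]36C)C)C)(<-[n:6]1n(C)c(cc(C=C(C(OC)=O)C(OC)=O)c1-c1[c:4]5cccc1)=O)<-[O:1]=C([OH:3])C(C)(C)C` The ligands of Rh5 at the start include pentamethylcyclopentadienyl and pivalate. N6 of the pyridazinone ring sits on the metal too, and that ring carries the aryl ring whose carbon C4 holds H4. The origin of both geometries and energies is a neural network potential, OrbMol v2. I label the carboxylate next: O1 is the pivalate oxygen on Rh5, and O3 is its partner. In kind, the step is a metalation of an aromatic carbon by rhodium, with the proton passed to a bound carboxylate. As drawn, Rh5-C4 and H4-O3 form, and C4-H4 breaks. At the start C4 is within reach of Rh5, a contact that is not drawn. The whole is a singly charged cation, computed without a counterion.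

The forecaster had the kind of step, the drawing and a short note on the start, and no number. It took the metal for a cationic, electron-poor centre held by a donating ring, with N6 steering C4 onto it. It judged the start already pre-organised and weakly agostic, with O3 waiting near H4, and concluded that much of the cost of reaching the top had been paid. It counted pivalate as a strong internal base and H4 as acidified by the cationic metal, and it pictured one concerted cyclic transfer with little electronic penalty. It then reasoned that the biaryl had to flatten to close the metallacycle, pushing the vinyl malonate group towards the aryl ring, and that this strain added a little to the barrier and worked against the product. It weighed a strong rhodium-aryl bond and pivalic acid still held through O1 against the lost carbon-hydrogen bond and the weaker hold of a neutral acid, and it settled on a mildly downhill step. For the saddle point it placed the proton near the middle of its transfer, with the metal-carbon bond almost formed.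

Now the calculation. OrbMol v2 aims to copy ωB97M-V/def2-TZVPD; a small network trained at that level on like steps corrected its electronic energies. I turn to the energies. Barriers start from the starting minimum, as gas-phase electronic energy. The path passes through a saddle point 10.3 kcal/mol above the start. One starting conformer stands behind the barrier. For the barrier the guess was 8.0 kcal/mol, 2.3 kcal/mol too low. The barrier starts from the form with a free carboxylate arm, not from the chelate. The electronic energies contain no zero-point energy, and a hydrogen moves in this step. The second minimum sits 4.7 kcal/mol below the first. That leaves 15.0 kcal/mol for the reverse step. The guess for end minus start, -3.0 kcal/mol, was 1.7 kcal/mol too high.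

I follow the new metal bond first. At the top of the barrier Rh5-C4 comes to 2.21 Å; it is 2.59 Å in the starting form and 2.03 Å in the final form. For Rh5-C4 in the transition state the forecast stood at 2.18 Å, 0.03 Å too short. Then I track the moving hydrogen. C4-H4 is 1.08 Å in the starting form and 1.33 Å at the top of the barrier. The forecast of 1.35 Å for C4-H4 at the transition state was 0.02 Å too long. H4-O3 passes from 1.31 Å at the top of the barrier to 0.98 Å in the final form. The angle C4-H4-O3 measures 169° at the top of the barrier. I finish with the neighbours on the metal. In the starting form Rh5-O1 is 2.05 Å, at the top of the barrier 2.10 Å, in the final form 2.17 Å. In the starting form Rh5-N6 is 2.15 Å, at the top of the barrier 2.15 Å, in the final form 2.14 Å. At the top of the barrier the angle O1-Rh5-C4 comes to 98°. The angle N6-Rh5-C4 moves from 75° at the top of the barrier to 77° in the final form.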